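Trimethylsilyl member: `C[Si](C)(C)/[CH:9]=[CH:3]/[CH2:6][B:1](Cl)Cl>>C[Si](C)(C)[C@H:9]([CH:3]=[CH2:6])[B:1](Cl)Cl`

4-bromophenyl member: `Cl[B:1](Cl)[CH2:6]/[CH:3]=[CH:9]/c1ccc(Br)cc1>>Cl[B:1](Cl)[C@@H:9](c1ccc(Br)cc1)[CH:3]=[CH2:6]`

As drawn, from left to right, either reaction is a 1,3-borotropic shift of an allylboron compound.

Common to both: each reactant has a boron, B1, carrying two chlorines and bonded to the methylene carbon C6. C6 is attached to C3, and C3 is double-bonded to C9, with the alkene drawn trans. The bond changes are identical in the two reactions. B1-C9 forms and B1-C6 breaks. C3-C9 drops to a single bond, and C6-C3 rises to a double bond. The one thing changed is the group on C9. In the trimethylsilyl member, C9 carries a silicon with three methyl groups. In the 4-bromophenyl member, C9 carries a benzene ring with a bromine para to the ring carbon bonded to C9. Either way the group sits directly on C9, an atom that gains the bond to boron. The products are allylboron compounds too: C9 now holds the boron, a hydrogen, the varied group and the vinyl unit C3-C6, which ends in a terminal methylene at C6. C9 is a stereocentre, drawn as one configuration in each product.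

Electronic energy and the level B3LYP-D3(BJ)/def2-SVP hold for every barrier here; each structure is the one optimised in the gas phase, and the solvent model is laid on it by a single point; two barriers that lie 1.0 kcal/mol or less apart count as too close to call; the zero of both barriers is the reactant at its lowest located minimum. The trimethylsilyl member comes to a barrier of 21.2 kcal/mol in the gas phase, the 4-bromophenyl member to one of 26.1 kcal/mol, a gap of 4.9 kcal/mol with the trimethylsilyl member as the lower. For the trimethylsilyl member the barrier in a conductor-like polarizable continuum model of acetonitrile is 18.4 kcal/mol, for the 4-bromophenyl member it is 23.3 kcal/mol; the trimethylsilyl member's is the lower by 4.9 kcal/mol. The barriers move by -2.8 kcal/mol for the trimethylsilyl member and by -2.8 kcal/mol for the 4-bromophenyl member between the gas phase and the conductor-like model of acetonitrile; the gap, the 4-bromophenyl member's barrier less the trimethylsilyl member's, stays at +4.9 kcal/mol: no move, to the tenth. With 90 pairs of 91 reactions of this class counted, 0.5 kcal/mol is the median size of a barrier's move and 0.2 kcal/mol that of a gap's; eight of ten gaps move by 0.4 kcal/mol or less; 56 of the pairs have a gap that is called in the gas phase: in the conductor-like model of acetonitrile the order is kept in 54 of these, turned round in none and too close to call in 2; this pair is one of those counted. If a further pair of this class is in question, the gap in the gas phase carries over to the conductor-like model of acetonitrile as it is, within 0.4 kcal/mol in eight cases of ten; the barriers themselves move at least twice as far: 0.5 kcal/mol in the median against 0.2 kcal/mol; how true the continuum model is lies outside these numbers. Here the gap moves by 0.0 kcal/mol and so lies within the 0.4 kcal/mol that eight of ten keep; the order of the two holds, with the trimethylsilyl member the lower in the gas phase as in the conductor-like model of acetonitrile.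

How often such an estimate holds was counted on some computed cases of the class; for further cases it may hold less often.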